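I start with the bonds that must change in `N#Cc1cccc([C:1](=[CH:5]/[CH:7]=[CH2:3])/[CH:6]=[CH:11]\[CH3:2])c1>>N#Cc1cccc([C:1](/[CH:5]=[CH:7]\[CH3:3])=[CH:6]/[CH:11]=[CH2:2])c1`: H2-C3 has to form and H2-C2 has to break. Now I walk the carbons. C2 carries three hydrogens, H2 among them, and it is bonded to C11. From C11 the chain runs on through C6, C1 and C5 to C7 and ends at C3, a methylene end. That makes seven carbons from C2 to C3. C1 also carries the aryl ring with its cyano group. I note that ring and move on.

Next, the double bonds as drawn. C11-C6 drops to a single bond. C1-C5 drops to a single bond. C7-C3 drops to a single bond. C2-C11 rises to a double bond. C6-C1 rises to a double bond. C5-C7 rises to a double bond. Now C3 carries three hydrogens and C2 is the methylene end. I take the labels off and compare the two sides: they are one and the same molecule.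

The step drawn here, read from left to right, is a [1,7]-sigmatropic hydrogen shift.

Two things are open for me. How high is the saddle point between these two sides? And how far does that number differ from level to level?

I need structures to begin with. I take the saddle point and the minima on both sides as optimised at B3LYP-D3(BJ)/def2-SVP. The level is B3LYP-D3(BJ)/def2-SVP in the gas phase and the energies are given in electronic energy, unless something else is named; a barrier is counted from the reactant at its lowest located minimum. Over the saddle point, the step needs a barrier in electronic energy above the reactant at its lowest located minimum at B3LYP-D3(BJ)/def2-SVP in the gas phase that comes to 20.8 kcal/mol. Between the two ends, I set down a 0.0 kcal/mol reaction energy in electronic energy between the separate, relaxed molecules of the two sides at B3LYP-D3(BJ)/def2-SVP in the gas phase.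

Now I hold those structures fixed and go through the other levels one at a time. Each of them is a single point on the same optimised structures. I take M06-2X/def2-TZVP next. What does the step need there? The calculation finds a barrier in electronic energy above the reactant at its lowest located minimum at M06-2X/def2-TZVP//B3LYP-D3(BJ)/def2-SVP in the gas phase that comes to 25.6 kcal/mol. For the two ends, I write down a 0.0 kcal/mol reaction energy in electronic energy between the separate, relaxed molecules of the two sides at M06-2X/def2-TZVP//B3LYP-D3(BJ)/def2-SVP in the gas phase. I set this beside my starting level. In electronic energy in the gas phase, the change from B3LYP-D3(BJ)/def2-SVP to M06-2X/def2-TZVP//B3LYP-D3(BJ)/def2-SVP raises the barrier, counted from the reactant at its lowest located minimum, by 4.7 kcal/mol.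

One level remains, ωB97X-D/6-311+G(d,p). I ask the same two questions of it, in the same order. The saddle point now stands at a barrier in electronic energy above the reactant at its lowest located minimum at ωB97X-D/6-311+G(d,p)//B3LYP-D3(BJ)/def2-SVP in the gas phase that comes to 25.0 kcal/mol. The two ends come out with a 0.0 kcal/mol reaction energy in electronic energy between the separate, relaxed molecules of the two sides at ωB97X-D/6-311+G(d,p)//B3LYP-D3(BJ)/def2-SVP in the gas phase. Again I go back to my starting level for the shift. In electronic energy in the gas phase, the change from B3LYP-D3(BJ)/def2-SVP to ωB97X-D/6-311+G(d,p)//B3LYP-D3(BJ)/def2-SVP raises the barrier, counted from the reactant at its lowest located minimum, by 4.2 kcal/mol.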